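In `CS[C:5]#[CH:7].C[S:2][OH:6]>>CS[C:5](=[CH2:7])[S@@:2](C)=[O:6]`, C7-H6 forms, C5-S2 forms and O6-H6 breaks. The alkyne `[CH:7]#[C:5]SC` carries a methylthio group on C5 and its own hydrogen on C7; the sulfenic acid `C[S:2][OH:6]` has S2 bonded to a methyl group and to O6, with H6 on O6. C7-C5 is a triple bond on the left and is drawn double on the right, while S2-O6 goes from single to double. In the product `[CH2:7]=[C:5](SC)[S@@:2](C)=[O:6]`, S2 is bonded to its methyl group, to O6 and to C5, and C7 is a methylene end holding the former H6.

As drawn, from left to right, this step is a syn addition of a sulfenic acid to an alkyne over five centres, giving the vinyl sulfoxide.

One saddle point lies between these structures, and this discussion concerns the number attached to it. How high is that saddle point? From which starting point is its height counted? What becomes of that height when the same structures are taken to other levels?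

For all that follows, the level is ωB97M-V/def2-TZVP//B3LYP-D3(BJ)/def2-SVP in the gas phase, the energies are given in electronic energy and a barrier is counted from the separated molecules, unless something else is named. The calculation finds a barrier that comes to 11.6 kcal/mol in electronic energy above the separated molecules at ωB97M-V/def2-TZVP//B3LYP-D3(BJ)/def2-SVP in the gas phase.

The two partners also form a complex, and this minimum at the reactant end of the path offers a second zero. The same saddle point carries a barrier that comes to 18.7 kcal/mol in electronic energy above the complex of the two partners at ωB97M-V/def2-TZVP//B3LYP-D3(BJ)/def2-SVP in the gas phase. How far apart do the two zeros lie at the level that supplied the geometries? Counted from the complex of the two partners the barrier in electronic energy at B3LYP-D3(BJ)/def2-SVP in the gas phase is 10.8 kcal/mol higher than counted from the separated molecules. The depth of the complex is no sharp number here: in a double-zeta basis close partners borrow each other's basis functions, and that lowers both the complex and the transition state by a few kcal/mol against the separated molecules.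

The next question leaves the zero behind and concerns the level, with the structures held fixed. Keeping the structures of the saddle point and of the minima on both sides as B3LYP-D3(BJ)/def2-SVP gave them, the barrier in electronic energy above the separated molecules in the gas phase is 4.2 kcal/mol at B3LYP-D3(BJ)/def2-SVP, 4.6 kcal/mol at B3LYP-D3(BJ)/6-31G(d), 13.6 kcal/mol at M06-2X/6-311+G(d,p), 10.8 kcal/mol at M06-2X/6-31G(d) and 11.6 kcal/mol at ωB97M-V/def2-TZVP.

How does each of these levels compare with the one that gave the geometries? The first comparison runs as follows: going from B3LYP-D3(BJ)/def2-SVP to B3LYP-D3(BJ)/6-31G(d)//B3LYP-D3(BJ)/def2-SVP, in electronic energy in the gas phase, moves the barrier, counted from the separated molecules, by 0.4 kcal/mol: the two values count as about the same. A second comparison of the same kind comes next: going from B3LYP-D3(BJ)/def2-SVP to M06-2X/6-31G(d)//B3LYP-D3(BJ)/def2-SVP, in electronic energy in the gas phase, raises the barrier, counted from the separated molecules, by 6.6 kcal/mol. The third completes the set: going from B3LYP-D3(BJ)/def2-SVP to M06-2X/6-311+G(d,p)//B3LYP-D3(BJ)/def2-SVP, in electronic energy in the gas phase, raises the barrier, counted from the separated molecules, by 9.4 kcal/mol.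

There remains the end of the path, the vinyl sulfoxide. The step has a reaction energy that comes to -17.8 kcal/mol in electronic energy between the minima at the two ends of the path at B3LYP-D3(BJ)/def2-SVP in the gas phase. The step also has a reaction energy that comes to -25.2 kcal/mol in electronic energy between the minima at the two ends of the path at ωB97M-V/def2-TZVP//B3LYP-D3(BJ)/def2-SVP in the gas phase.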